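The groups on the reacting atoms can be read straight off the drawing: `C=C/[CH:2]=[N+:1](/C)[O-:6].CN(C)[C:9]#[N:7]>>C=C[C@H:2]1[N:1](C)[O:6][C:9](N(C)C)=[N:7]1`. As drawn, from left to right, this step is a 1,3-dipolar cycloaddition of a nitrone to a cyano group.

The left-hand molecule is the nitrone. C2 carries a vinyl group and one hydrogen and is double-bonded to N1. N1 carries a methyl group and the formal positive charge, and O6, bonded to N1, carries the formal negative charge. The partner is dimethylcyanamide: C9, the carbon of its cyano group, carries a dimethylamino group, and N7, the nitrogen end, is joined to C9 by a triple bond. Two bonds form, C2-N7 and O6-C9. In the same step C2-N1 drops to a single bond, and N7-C9 drops to a double bond. The product is a neutral ring of five atoms, C2, N1, O6, C9 and N7, with no formal charge on N1 or O6. C2 is a stereocentre in the product, drawn as one enantiomer, with the vinyl group, a hydrogen, N1 and N7 around it.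

A solvent model enters by single points alone, on the geometries optimised in the gas phase; the zero of every barrier is the separated molecules; one level serves throughout, B3LYP-D3(BJ)/def2-SVP, and the energies are electronic. This step's barrier is 10.0 kcal/mol in the gas phase and 16.2 kcal/mol in a conductor-like polarizable continuum model of acetonitrile, a shift of +6.2 kcal/mol with the change of medium. With 56 steps of this class counted, eight of ten shifts lie from +1.6 kcal/mol to +6.2 kcal/mol, around a median of +4.1 kcal/mol; this step is one of the counted; it lies at the upper edge of that span. Turning to a further step of this class, add 4.1 kcal/mol to the value in the gas phase, and the result estimates that step's barrier in the conductor-like model of acetonitrile; the margin on that is 2.5 kcal/mol, the farthest that the span runs from its median; the margin takes up the spread of the shift: how near a continuum model comes to a real solvent is another matter; the margin of this class is larger than half of its median shift (2.5 kcal/mol against 4.1 kcal/mol): in eight of ten counted steps the barrier shifts the same way, by +1.6 kcal/mol at one end and +6.2 kcal/mol at the other. With this step's own numbers the rule reads 10.0 kcal/mol plus 4.1 kcal/mol, or 14.1 kcal/mol; in the conductor-like model of acetonitrile the calculation finds 16.2 kcal/mol; the two lie 2.1 kcal/mol apart, inside the margin; the barrier in the gas phase, left as it is, lies 6.2 kcal/mol from the value computed in the conductor-like model of acetonitrile.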